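At the reactant end of the path, before any bond has started to change, there is a single molecule, `O=C1O[C@@H]2C=C(c3ccccc3)[C@H]1C(C(F)(F)F)=C2`. The step as drawn, with its reacting atoms labelled, is `O=[C:2]1[C@H:8]2[C:7](c3ccccc3)=[CH:9][C@@H:1]([O:3]1)[CH:4]=[C:10]2C(F)(F)F>>O=[C:2]=[O:3].FC(F)(F)[c:10]1[cH:8][c:7](-c2ccccc2)[cH:9][cH:1][cH:4]1`. As drawn, from left to right, this step is a retro-Diels-Alder loss of carbon dioxide from the bicyclic adduct of a 2-pyrone and an alkyne.

How is the reactant built? C8 and C1 are its two bridgeheads, and each carries one hydrogen. Three bridges of two atoms run between them. One is C7 and C9, joined by a double bond; a second is C10 and C4, also joined by a double bond; the third is C2 and O3, the ester group, in which C2 carries a doubly bonded oxygen and is joined to C8, while O3 is joined to C1. The six carbons C8, C7, C9, C1, C4 and C10 make up a six-membered ring, and the ester bridge spans it from C8 to C1.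

Which bonds break? C8-C2 breaks and C1-O3 breaks, and these are the two bonds that tie the ester bridge to the ring. C8-C2 is a carbon-carbon bond at the carbonyl carbon, and C1-O3 is a carbon-oxygen bond at the ester oxygen. No new bond is drawn between atoms that were apart.

What leaves, and what remains? C2 departs with O3 and with its own doubly bonded oxygen as `O=[C:2]=[O:3]`, and O3-C2 rises to a double bond. The six-membered ring remains as `FC(F)(F)[c:10]1[cH:8][c:7](-c2ccccc2)[cH:9][cH:1][cH:4]1`, a benzene ring. Within it C8-C7, C8-C10, C9-C1 and C1-C4 gain double-bond character, and the drawn double bonds C7-C9 and C10-C4 become bonds of the benzene ring.

What stands at the reacting atoms? Each bridgehead bears its hydrogen and no other group. C8 has C7 on one side, bearing a phenyl group, and C10 on the other, bearing the trifluoromethyl group, which is joined to C10 through its carbon. C1 has C9 and C4 as neighbours, each with one hydrogen. Both groups stay in place through the step: in the product the phenyl group stands on C7 and the trifluoromethyl group on C10, with C8 and its hydrogen between them, and C9, C1 and C4 make up the remaining stretch of the ring, each with its hydrogen.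

Counted from the minimum at the reactant end of the path, the energies are electronic, at B3LYP-D3(BJ)/def2-SVP in the gas phase; how far a bond has come is measured by the share made of its change in Wiberg bond order from end to end of the path. This step's barrier is 14.0 kcal/mol and its reaction energy -52.9 kcal/mol. The saddle point in numbers: C8-C2 1.72 Å (bond order 0.68) and C1-O3 1.94 Å (bond order 0.44).

There the two breaking bonds have come 38% of their way on the mean; in its class, 372 steps computed alike, the median is 39% and eight of ten lie between 36% and 41%: this step lies inside that span. Of these steps the half with a reaction energy of -53.4 kcal/mol or under has its saddle points at a median of 39%, the other half at 39%: within a point of each other: in this class the two halves do not part; this step is of the less downhill half. Beside two other classes computed alike, from the most downhill on, each with its median reaction energy and the median of how far the bonds have come at its saddle points: this step's own class, 372 steps: -53.4 kcal/mol, 39%; 97 steps of the kind a [2,3]-sigmatropic rearrangement of an allylic sulfoxide or selenoxide (the Mislow-Evans type): -10.3 kcal/mol, 45%; 51 steps of the kind a ring opening of an aziridine to an azomethine ylide: -1.2 kcal/mol, 58%.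

In 0 of every 100 steps of this step's class the bond that stands in C8-C2's place is further along at the saddle point than the one in C1-O3's, in 83 the other way round; in 17 the two are level or no call can be made; in this step C1-O3 is the further along. Eight of ten or more of the steps of this step's class keep within 3 points of its median; allow for as much on a next step of the class. At the more reliable ωB97M-V/def2-TZVP the median reaction energy for the [2,3]-sigmatropic rearrangement of an allylic sulfoxide or selenoxide would be about -1 kcal/mol in place of -10.3 kcal/mol. At ωB97M-V/def2-TZVP the median reaction energy for the ring opening of an aziridine to an azomethine ylide would be about +7 kcal/mol in place of -1.2 kcal/mol, so over half of the steps counted for it are uphill, not downhill. By experiment, the equilibrium between an allylic sulfoxide and its sulfenate usually lies on the side of the sulfoxide.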